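`C[SiH:3](C)[C:7](C1CCCC1)=[O:8]`

Bonds to watch: Si3-O8 and Si3-C7, in `C[SiH:3](C)[C:7](C1CCCC1)=[O:8]>>C[SiH:3](C)[O:8][C:7]C1CCCC1`. As drawn, from left to right, this step is a 1,2-shift of silicon from carbon to oxygen in an acylsilane.

On the left stands `C[SiH:3](C)[C:7](=[O:8])C1CCCC1`, a neutral molecule built around a carbonyl group, with C7 double-bonded to O8. Silicon is attached directly to that carbonyl carbon through Si3-C7, and Si3 carries two methyl groups and one hydrogen. The remaining substituent on C7 is a cyclopentyl ring, joined through one of its ring carbons. On the right stands `C[SiH:3](C)[O:8][C:7]C1CCCC1`, also neutral, an isomer of the left side, with one molecule on each side of the arrow. It is a siloxycarbene: C7 is drawn as a divalent carbon bearing no hydrogen, a carbene centre. Both bonds that change at silicon run to Si3, and their far ends, C7 and O8, are neighbours in the same carbon-oxygen unit. Si3-O8 is the new bond, and through it O8 now links silicon to C7. Si3-C7 is gone, so silicon and C7 are no longer directly joined. C7-O8 drops to a single bond. All formal charges on both sides are zero.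

Everything here is at B3LYP-D3(BJ)/def2-SVP in the gas phase, the geometries and harmonic frequencies too; in this class one molecule becomes another; the two reaction energies told here are taken between the reactant and the product, each at its lowest located minimum, as the product side's energy less the reactant side's. This step's reaction energy: 31.9 kcal/mol in electronic energy, 31.0 kcal/mol with zero-point energy; the correction is -0.9 kcal/mol. Every vibration keeps some energy even at absolute zero, its zero-point energy; as many molecules leave as entered, and what changes is how stiff the vibrations are. Taking every class together, over 14,077 computed steps in which one molecule becomes another, none larger than 26 non-hydrogen atoms, 0.0 kcal/mol is the median correction, and from -0.9 kcal/mol to +1.8 kcal/mol lie four in five; for a step whose class is not counted, that gives: the electronic reaction energy as it stands, margin 1.8 kcal/mol. -0.7 kcal/mol is the median correction of 105 counted steps of this one class; four in five of them lie from -0.9 kcal/mol to -0.3 kcal/mol; the step told here stands at the lower end of that range. For a further step of the class: take 0.7 kcal/mol off its electronic reaction energy to obtain the one with zero-point energy; margin 0.4 kcal/mol, that range's farthest reach from its median; both margins are on the correction between the two kinds of energy, neither on the level's own error. Worked on this step, the rule by the count of molecules keeps 31.9 kcal/mol; computed: 31.0 kcal/mol; 0.9 kcal/mol apart, inside the count's margin of 1.8 kcal/mol. The class's rule, worked likewise: 31.9 kcal/mol less 0.7 kcal/mol gives 31.2 kcal/mol, 0.2 kcal/mol from the computed 31.0 kcal/mol, inside the class's margin of 0.4 kcal/mol; on this step the class's rule is the closer of the two.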